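`CC[C:6]1=[C:3](Cl)[CH2:2][O:1][C:8](=O)[CH2:5]1>>CC[C:6]([C:3](Cl)=[CH2:2])=[CH2:5].O=[C:8]=[O:1]`

`O=[C:8]1[CH2:5][C:6](c2cccc(Cl)c2)=[C:3](Cl)[CH2:2][O:1]1>>O=[C:8]=[O:1].Clc1cccc([C:6](=[CH2:5])[C:3](Cl)=[CH2:2])c1`

One class holds both reactions shown: taken from left to right as drawn, either one is a retro-hetero-Diels-Alder loss of carbon dioxide from a 3,6-dihydro-2-pyranone to a diene.

Both reactions start from the same skeleton, so I'll write it down once: a six-membered ring of O1, C2, C3, C6, C5 and C8, with a chlorine on C3, a carbonyl oxygen on C8 and a ring double bond C6-C3. That ring compound is the whole left-hand side of each reaction. The right-hand side has two molecules: carbon dioxide, built from C8, O1 and the carbonyl oxygen, and an open-chain diene, whose four-carbon backbone runs C2, C3, C6, C5 with methylene ends at C2 and C5.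

Two bonds break, C5-C8 and C2-O1, and the ring is gone. C5-C6 rises to a double bond, C3-C2 rises to a double bond, and O1-C8 rises to a double bond. C6-C3 drops to a single bond.

The one change between the members is the group on C6: an ethyl group in the ethyl member, a 3-chlorophenyl group in the 3-chlorophenyl member. On the left it sits on a ring carbon, and on the right on an inner carbon of the diene. Either way its atom C6 is one whose bonds change, as an end of both C5-C6 and C6-C3. C5-C8 begins one atom along from C6, and C2-O1 two atoms along, through C3. In the 3-chlorophenyl group, the chlorine stands meta to the bond to C6.

Either member's reaction energy is a difference between the separate, relaxed molecules of the two sides: right-hand side less left-hand side; the same structures, those optimised at B3LYP-D3(BJ)/def2-SVP, are used at both levels; the reaction energies compared are electronic ones, for the gas phase; lower means more negative or less positive, and a lower member is named only where the two differ by more than 1.0 kcal/mol.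

At B3LYP-D3(BJ)/def2-SVP, 4.2 kcal/mol is computed as the reaction energy of the ethyl member, 3.0 kcal/mol as that of the 3-chlorophenyl member: a difference of 1.2 kcal/mol, and the 3-chlorophenyl member lies lower.

The reaction energies at ωB97M-V/def2-TZVP are 2.9 kcal/mol (the ethyl member) and 1.2 kcal/mol (the 3-chlorophenyl member); the 3-chlorophenyl member's reaction energy is the lower of the two, by 1.7 kcal/mol.

The difference, the 3-chlorophenyl member's reaction energy less the ethyl member's, is itself a reaction energy: that of a formal exchange, the 3-chlorophenyl member's reaction run forwards and the ethyl member's run backwards.

Putting ωB97M-V/def2-TZVP in place of B3LYP-D3(BJ)/def2-SVP shifts the ethyl member's reaction energy by -1.3 kcal/mol and the 3-chlorophenyl member's by -1.8 kcal/mol; with its sign, the difference is -1.2 kcal/mol before and -1.7 kcal/mol after the change, 0.5 kcal/mol apart.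

The count for this class covers 387 pairs built from 306 reactions: a pair's difference changes by a median of 0.4 kcal/mol, against 1.3 kcal/mol for a reaction energy alone, both as sizes; in eight pairs out of ten the change is 1.2 kcal/mol or less; ranking is possible at B3LYP-D3(BJ)/def2-SVP for 285 pairs: at ωB97M-V/def2-TZVP the ranking comes out the same in 254, opposite in none, too close to call in 31; this pair was itself counted.

Given a further pair from this class, estimate the difference at ωB97M-V/def2-TZVP by the one at B3LYP-D3(BJ)/def2-SVP; eight times out of ten the two lie within 1.2 kcal/mol; of the 285 ranked pairs the ranking survives in 254; one reaction energy alone shifts by 1.3 kcal/mol in the median, at least double the 0.4 kcal/mol of a difference; the accuracy of either level is not what these counts test.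

In this pair the difference changes by 0.5 kcal/mol, within the rule's 1.2 kcal/mol; at B3LYP-D3(BJ)/def2-SVP as at ωB97M-V/def2-TZVP, the lower reaction energy belongs to the 3-chlorophenyl member.

How often such an estimate holds was counted on some computed cases of the class; for further cases it may hold less often.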